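I begin with the bonds in `C[C:10]([CH3:4])=[C:2](C)[N-:3][N+:6]#[C:8]c1cccc(F)c1>>C[C:10](=[CH2:4])/[C:2](C)=[N:3]\[N:6]=[CH:8]\c1cccc(F)c1`. H4-C8 has to form and H4-C4 has to break. That is one hydrogen changing its carbon. Where does H4 start? It sits on C4, a methyl carbon on C10. Where does it land? On C8, the carbon that carries the meta-fluorophenyl ring. I walk the chain between those two carbons: C10, C2, N3, N6. C10 is double-bonded to C2. N3 bears the formal negative charge and N6 the formal positive charge. N6-C8 is drawn triple. Now I read the right side. C4-C10 rises to a double bond. C10-C2 drops to a single bond. C2-N3 rises to a double bond. N6-C8 is drawn double there. Both formal charges are gone, and the product is neutral.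

The step drawn here, read from left to right, is a [1,6] shift of hydrogen from a methyl group, cis to the dipole on the far carbon of the vinyl group, to the nitrile carbon of an N-vinyl nitrile imine, giving an azine. This shift is one of two rival steps of this nitrile imine, and this calculation does not show it to beat the other, ring closure to a 4H-pyrazole.

Now I stay with this one saddle point. How high does it stand? Is that height one number, or does it move with the method? I fix my convention: here the level is ωB97M-V/def2-TZVP//B3LYP-D3(BJ)/def2-SVP in the gas phase, energies are told in electronic energy and a barrier is measured from the reactant at its lowest located minimum, save where something else is named. The climb for H4 comes to a barrier of 23.0 kcal/mol at ωB97M-V/def2-TZVP//B3LYP-D3(BJ)/def2-SVP in the gas phase, in electronic energy, above the reactant at its lowest located minimum.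

The same saddle point can carry other numbers. I keep the structures and swap the method. On the geometries optimised at B3LYP-D3(BJ)/def2-SVP, the saddle point's and those of the minima on both sides, the barrier in electronic energy above the reactant at its lowest located minimum in the gas phase comes to 22.9 kcal/mol at B3LYP-D3(BJ)/def2-SVP, 23.3 kcal/mol at B3LYP-D3(BJ)/def2-TZVP, 24.8 kcal/mol at M06-2X/6-311+G(d,p), 22.5 kcal/mol at PBE0-D3(BJ)/def2-TZVP and 23.0 kcal/mol at ωB97M-V/def2-TZVP.

Next I set these against the method that made the geometries, one at a time. I start with the comparison that keeps the functional. In electronic energy in the gas phase, the change from B3LYP-D3(BJ)/def2-SVP to B3LYP-D3(BJ)/def2-TZVP//B3LYP-D3(BJ)/def2-SVP moves the barrier, counted from the reactant at its lowest located minimum, by 0.4 kcal/mol: the two values count as about the same. Now the second comparison. In electronic energy in the gas phase, the change from B3LYP-D3(BJ)/def2-SVP to PBE0-D3(BJ)/def2-TZVP//B3LYP-D3(BJ)/def2-SVP moves the barrier, counted from the reactant at its lowest located minimum, by 0.4 kcal/mol: the two values count as about the same. And the third. In electronic energy in the gas phase, the change from B3LYP-D3(BJ)/def2-SVP to M06-2X/6-311+G(d,p)//B3LYP-D3(BJ)/def2-SVP raises the barrier, counted from the reactant at its lowest located minimum, by 1.9 kcal/mol.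

Where does the step lead? It ends at the azine `C=C(C)/C(C)=N\N=C\c1cccc(F)c1`. The step has a -32.6 kcal/mol reaction energy at ωB97M-V/def2-TZVP//B3LYP-D3(BJ)/def2-SVP in the gas phase, in electronic energy, between the minima at the two ends of the path. The path shows a -25.1 kcal/mol reaction energy at B3LYP-D3(BJ)/def2-SVP in the gas phase, in electronic energy, between the minima at the two ends of the path.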